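Let us take this one slowly, starting from the drawing. The reactant is `N[N:1]1[N:8]=[C:2]1[C-:5]=[NH2+:9]`. You see a ring of three atoms: N1, N8 and C2. N1 carries an amino group outside the ring. N8 is doubly bonded to C2. C2 carries, outside the ring, the carbon C5, which is drawn with a negative formal charge, and C5 is doubly bonded to N9, a nitrogen with two hydrogens and a positive formal charge. So the charged pair sits right next to the ring carbon.

Now the product, `N/[N:1]=[N:8]/[C:2]#[C:5][NH2:9]`. What is gone? The ring. N1-C2 breaks, and that is the only bond of the drawing that is lost; no new bond is made between atoms that were unconnected. The rest is a reshuffling of bond orders along the chain. C2-C5 rises to a triple bond as drawn. N9-C5 drops to a single bond, and both formal charges vanish. N8-C2 drops to a single bond. N1-N8 rises to a double bond. What remains is an open chain running from the amino group on N1 through N8, C2 and C5 to N9.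

Which questions does that leave open? How long is N1-C2 where the bond changes begin, and what has been paid in energy there? Where on the way does the transition state lie? How high is it? And where do the atoms stand near the end?

Two conventions come before any number. On the bonds, by bond order is meant the Wiberg bond order in the IAO basis. On the energies, unless something else is named, an energy here is an electronic energy at B3LYP-D3(BJ)/def2-SVP in the gas phase, and a barrier is counted from the minimum at the reactant end of the path.

Look at the ring bond at the reactant end of the changes. In the calculation, 1% into the stretch of the path in which the bonds change, the electronic energy at B3LYP-D3(BJ)/def2-SVP in the gas phase stands at 2.3 kcal/mol above the minimum at the reactant end of the path; N1-C2 is 1.48 Å long (bond order 0.87).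

Where is the top? Keep your eye on the same three atoms, which make up the ring at the saddle point. The computed path shows that the transition state comes at 35% of the stretch of the path in which the bonds change. In terms of the bonds, judged by how far the bond changes have come, the transition state is early. Is there any resting place on the way across? As computed, the path runs in one stage.

How high is that top? The geometry's own level yields a 5.0 kcal/mol barrier in electronic energy above the minimum at the reactant end of the path at B3LYP-D3(BJ)/def2-SVP in the gas phase. On the same geometries, the second method returns a 12.0 kcal/mol barrier in electronic energy above the minimum at the reactant end of the path at ωB97M-V/def2-TZVP//B3LYP-D3(BJ)/def2-SVP in the gas phase.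

And how far along is the ring bond when it reaches its midpoint? For that bond, N1-C2 is half changed at 46% of the stretch of the path in which the bonds change.

Now go on to the product end and ask once again what separates N1 from C2 and where the energy stands. The optimised path has it that 95% into the stretch of the path in which the bonds change, the electronic energy at B3LYP-D3(BJ)/def2-SVP in the gas phase stands at 10.0 kcal/mol below the minimum at the reactant end of the path; N1-C2 is 2.04 Å long (bond order 0.09).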